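In `C=C(O[Si](C)(C)C)/[CH:4]=[CH:9]\[CH:5]=[CH:7]/[CH3:2]>>C=C(O[Si](C)(C)C)[CH2:4]/[CH:9]=[CH:5]\[CH:7]=[CH2:2]`, the bond to be made is H2-C4 and the bond to be broken is H2-C2. The step drawn here, read from left to right, is a [1,5]-sigmatropic hydrogen shift.

The reactant, `C=C(/[CH:4]=[CH:9]\[CH:5]=[CH:7]/[CH3:2])O[Si](C)(C)C`, is an open carbon chain with three carbon-carbon double bonds in a row, each joined to the next by a single bond. At one end stands a methyl group: this is C2, which bears H2 and two further hydrogens. C2 is singly bonded to C7, and C7 is double-bonded to C5. C5 is singly bonded to C9, and C9 is double-bonded to C4. Each of C7, C5, C9 and C4 bears one hydrogen. Both of these inner double bonds are drawn cis. C4 is also bonded to a carbon that holds two groups: a trimethylsilyloxy group and a terminal methylene, which makes up the third double bond of the chain. That carbon, its oxygen and its silicon stand outside the list of bonds that change.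

The labelled carbons C2, C7, C5, C9 and C4 make a run of five, with H2 starting on one end of the run and finishing on the other. Along the run, C2-C7 rises to a double bond, C5-C9 rises to a double bond, C7-C5 drops to a single bond and C9-C4 drops to a single bond.

The product, `[CH2:2]=[CH:7]/[CH:5]=[CH:9]\[CH2:4]C(=C)O[Si](C)(C)C`, is again an open chain. What is new in it: C4 is a methylene carbon bearing the former H2, C2 is a terminal methylene, and the new double bond between C5 and C9 is drawn cis.

Geometries from B3LYP-D3(BJ)/def2-SVP; on them electronic energies in the gas phase, barriers from the reactant at its lowest located minimum. Between B3LYP-D3(BJ)/def2-SVP and ωB97M-V/def2-TZVP this step's barrier moves by +1.2 kcal/mol: from 39.5 kcal/mol to 40.7 kcal/mol. Of its class 502 steps are computed alike: for them that move has a median of +3.3 kcal/mol, and eight of ten lie between +0.8 kcal/mol and +4.5 kcal/mol: this step lies inside that span. What to allow for on a next step of this class computed alike: 2.5 kcal/mol around the barrier at B3LYP-D3(BJ)/def2-SVP with the class's median added, as in eight of ten or more of these steps. Held against this step: the sum, 42.8 kcal/mol, lies 2.1 kcal/mol from the barrier at ωB97M-V/def2-TZVP, 40.7 kcal/mol: inside the allowance.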